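What sits on the reacting atoms? In `[CH:2]#[N+:9][CH2-:3]`, C2 carries one hydrogen and a triple bond to N9, which bears the formal positive charge. N9 is joined to C3, a methylene end with the formal negative charge. In `O=[N+]([O-])c1ccc(C[C:8]#[CH:1])cc1`, C1 is the alkyne end with its one hydrogen. C8 carries a methylene linked to a benzene ring, and a nitro group stands para to that link.

What happens to these atoms? The step as drawn is `[CH:2]#[N+:9][CH2-:3].O=[N+]([O-])c1ccc(C[C:8]#[CH:1])cc1>>O=[N+]([O-])c1ccc(C[C:8]2=[CH:1][CH2:3][N:9]=[CH:2]2)cc1`. New bonds form at C2-C8 and C3-C1. The product holds a five-membered ring with one nitrogen.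

As drawn, from left to right, this step is a 1,3-dipolar cycloaddition of a nitrile ylide to an alkyne.

What might the structures alone promise? The forecaster judged this dipole to be among the most reactive ones. The forecaster reasoned that its distortion penalty would be small. The forecaster thought the nitro group too remote to change the picture. The forecaster argued that joining C3 to C1 and C2 to C8 was the natural orientation, so that the barrier should be low. The forecaster reasoned that two strong new sigma bonds would outweigh the lost alkyne pi bond and the weak pi system of the dipole. The forecaster concluded that the step should run very strongly downhill.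

How high is the barrier, then? Here the level is ωB97M-V/def2-TZVP//B3LYP-D3(BJ)/def2-SVP in the gas phase, energies are told in electronic energy and a barrier is measured from the separated molecules, save where something else is named. The calculation gives a 7.5 kcal/mol barrier above the separated molecules, in electronic energy at ωB97M-V/def2-TZVP//B3LYP-D3(BJ)/def2-SVP in the gas phase. The blind forecast of 6.0 kcal/mol for the barrier in electronic energy above the separated molecules at ωB97M-V/def2-TZVP//B3LYP-D3(BJ)/def2-SVP in the gas phase turned out 1.5 kcal/mol too low, which counts as a hit.

What do other levels make of the same geometries? The barrier in electronic energy above the separated molecules in the gas phase, always with the saddle point and the minima on both sides as optimised at B3LYP-D3(BJ)/def2-SVP, comes to 5.2 kcal/mol at B3LYP-D3(BJ)/def2-SVP, 6.6 kcal/mol at M06-2X/6-311+G(d,p), 4.0 kcal/mol at PBE0-D3(BJ)/def2-SVP and 7.5 kcal/mol at ωB97M-V/def2-TZVP. In the first comparison, from B3LYP-D3(BJ)/def2-SVP to M06-2X/6-311+G(d,p)//B3LYP-D3(BJ)/def2-SVP the barrier, counted from the separated molecules, rises by 1.4 kcal/mol; both barriers are in electronic energy in the gas phase. In the second, from B3LYP-D3(BJ)/def2-SVP to PBE0-D3(BJ)/def2-SVP//B3LYP-D3(BJ)/def2-SVP the barrier, counted from the separated molecules, falls by 1.2 kcal/mol; both barriers are in electronic energy in the gas phase.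

Where does the step lead? The path ends with a reaction energy of -89.1 kcal/mol between the minima at the two ends of the path, in electronic energy at ωB97M-V/def2-TZVP//B3LYP-D3(BJ)/def2-SVP in the gas phase. The same path shows a reaction energy of -85.4 kcal/mol between the minima at the two ends of the path, in electronic energy at B3LYP-D3(BJ)/def2-SVP in the gas phase. The step has a reaction energy of -95.6 kcal/mol between the separate, relaxed molecules of the two sides, in electronic energy at ωB97M-V/def2-TZVP//B3LYP-D3(BJ)/def2-SVP in the gas phase. The blind forecast of -73.0 kcal/mol for the reaction energy in electronic energy between the separate, relaxed molecules of the two sides at ωB97M-V/def2-TZVP//B3LYP-D3(BJ)/def2-SVP in the gas phase turned out 22.6 kcal/mol too high.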